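Notes to self on a double hydrogen transfer, forecast against calculation. What the forecaster could see: the drawn reactant `CN(C[C:4](N)=[CH2:7])[CH2:3][NH2:9]`, the drawn product `[H]/[N:9]=[CH:3]/N(C)C[CH:4](N)[CH3:7]`, the list of bonds that change, the level and the medium. What it could not see: any number from the calculation.

Reading the structures myself. In the reactant H3 sits on C3 and H9 sits on N9, and C4 and C7 share a double bond. In the product the former H3 sits on C4 and the former H9 sits on C7. So C3-H3 breaks and C4-H3 forms. Likewise N9-H9 breaks and C7-H9 forms. C3-N9 rises to a double bond, and C4-C7 drops to a single bond. The reacting atoms C3, H3, C4, C7, H9 and N9 make a ring of six atoms at the transition state, and the product side is one molecule.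

Now the forecaster's line of thought. The forecaster reasoned that C7 would take up H9 in a proton-like manner from N9. It reasoned that C4 would then turn iminium-like, and that C4 would accept H3 in a hydride-like manner from C3. On that polarity argument it expected C7-H9 to be somewhat the shorter of the two forming bonds at the transition state. The forecaster judged the product to be the more stable side, and it expected this to keep the transition state from being late. It also expected that a small ring holding two moving hydrogens, with no catalyst, would cost a good deal of energy. The committed guesses were a barrier, a central transition state, and one length for each forming bond.

Then the calculation, geometry to begin with. The saddle point shows 1.85 Å for C4-H3 and 1.17 Å for C7-H9 and 1.20 Å for C3-H3 and 1.72 Å for N9-H9 at the transition state. On the two forming bonds: C7-H9 at the transition state, 1.17 Å, is shorter than C4-H3, 1.85 Å.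

A note on definitions: bond orders are Wiberg bond orders in the IAO basis and charges are IAO charges, at B3LYP-D3(BJ)/def2-SVP on the data set's geometries. For the H9 transfer, N9-H9 has made 78% of its change in bond order at the transition state, and C7-H9 has made 77% of its change in bond order. For the H3 transfer, C3-H3 has made 21% of its change in bond order, and C4-H3 has made 18% of its change in bond order. Comparing the two forming bonds: C7-H9 is further along than C4-H3 at the transition state. Over the whole set, the four forming and breaking bonds have made 49% of their change in bond order on average at the transition state, and the calculation gives a synchronicity of 0.60 at the transition state. The two skeleton bonds come out with a bond order of 1.28 for C3-N9 at the transition state and a bond order of 1.17 for C4-C7. On the carbon end of the H9 transfer the calculation gives a charge of -0.42 e on C7, with a charge of 0.18 e on H9. The other hydrogen carries a charge of 0.02 e on H3.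

Energies next, and the convention for them: barriers are counted from the reactant as the data set optimised it on its own; unless something else is named they are given in electronic energy, in the gas phase, at B3LYP-D3/TZVP. Bond orders and charges are ours, at B3LYP-D3(BJ)/def2-SVP on the geometries of the RGD1 data set; the energies are that set's own, at B3LYP-D3/TZVP; the set assigned the saddle point to this reaction with a trained classifier, and it reports no path followed from it at a DFT level. The calculation gives a 63.0 kcal/mol barrier in electronic energy at B3LYP-D3/TZVP in the gas phase (above the reactant as the data set optimised it on its own). Between the two sides it gives a reaction energy in electronic energy at B3LYP-D3/TZVP in the gas phase (between the molecules of the two sides, each as the data set optimised it on its own) that comes to -11.6 kcal/mol. For the way back it gives a reverse barrier of 74.6 kcal/mol in electronic energy at B3LYP-D3/TZVP in the gas phase (above the product as the data set optimised it on its own).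

Verdicts, item by item. On the barrier: the blind forecast of 38.0 kcal/mol for the barrier in electronic energy at B3LYP-D3/TZVP in the gas phase (above the reactant as the data set optimised it on its own) was 25.0 kcal/mol too low. On the position of the transition state: the blind forecast that the transition state would be central holds: this is a central transition state. On the bond that brings H3 to C4: the blind forecast of 1.45 Å for C4-H3 at the transition state was 0.40 Å too short. On the bond that brings H9 to C7: the forecast of 1.38 Å for C7-H9 was 0.21 Å too long.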